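Which bonds have to be made and broken in `CO[B:2](OC)[CH2:5]/[CH:1]=[CH:6]/Cl.FC[CH:9]=[O:4]>>CO[B:2](OC)[O:4][C@@H:9](CF)[C@@H:6](Cl)[CH:1]=[CH2:5]`?

The step drawn here, read from left to right, is an allylboration of an aldehyde.

C6-C9 and B2-O4 are the two bonds that form, and C5-B2 is the one that breaks. The boron reagent `CO[B:2]([CH2:5]/[CH:1]=[CH:6]/Cl)OC` has B2 bonded to two methoxy groups and to the methylene carbon C5. C5 is joined to C1, and C1 is double-bonded to C6, which carries a chlorine atom and a hydrogen. The aldehyde `[O:4]=[CH:9]CF` has its carbonyl group between C9 and O4, and C9 carries a hydrogen and a fluoromethyl group. Along the carbon chain, C1-C5 rises to a double bond and C6-C1 drops to a single bond. In the aldehyde, O4-C9 drops to a single bond. The product `[CH2:5]=[CH:1][C@H:6](Cl)[C@H:9](CF)[O:4][B:2](OC)OC` is a borate ester in which the adjacent carbons C6 and C9 are both stereocentres, and C6 now bears a vinyl group. At the saddle point, B2, C5, C1, C6, C9 and O4 form a ring of six atoms, a boat.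

Barriers are told in electronic energy, at B3LYP-D3(BJ)/def2-SVP; as its zero a barrier has the separated molecules; the structures are the gas-phase ones throughout, and a solvent model is laid on them in single-point calculations. For this step a barrier of 5.3 kcal/mol in the gas phase stands beside one of 6.5 kcal/mol in a conductor-like polarizable continuum model of toluene, and the shift is +1.2 kcal/mol. In the class as counted, 56 steps, the same change of medium shifts the barrier by +0.7 kcal/mol in the median, and by +0.4 kcal/mol to +1.3 kcal/mol in eight of ten; this step belongs to those counted and lies within that span. For a further step that belongs to this class, to get the barrier in the conductor-like model of toluene, add 0.7 kcal/mol to the one in the gas phase, plus or minus 0.6 kcal/mol, the farthest that the span runs from its median; such a margin leaves the continuum model's own error aside; at 0.6 kcal/mol the margin is over half of the median's 0.7 kcal/mol: the rule says which way the barrier shifts rather than how far. For the step at hand, 5.3 kcal/mol plus 0.7 kcal/mol gives 6.0 kcal/mol, and the calculation in the conductor-like model of toluene has 6.5 kcal/mol; the gap, 0.5 kcal/mol, lies inside the margin; had nothing been added, 1.2 kcal/mol would lie between the two. This step's gas-phase barrier is better taken from ωB97M-V/def2-TZVP, which on the same geometries gives 13.0 kcal/mol.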